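The forecaster thought at once of the tether in these structures. The reaction as drawn is `[CH2:8]([Br:2])CCC[N:6](CC(C)C)Cc1n(C)c2c(cc3c(c2)OCCc2c-3[nH]c(c(C(O)=O)c2O)=O)c1>>C1Oc2cc3c(cc(n3C)C[N+:6]3(CC(C)C)[CH2:8]CCC3)cc2-c2c(c(c(c(=O)[nH]2)C(=O)O)O)C1.[Br-:2]`.

The step is a ring closure in which an amine drives out bromide from its own chain.

Which atoms are involved? In the reactant N6 is a neutral tertiary amine with three carbon groups: an isobutyl group, a methylene linked to the fused ring framework, and a chain of four carbons whose terminal carbon C8 holds Br2. N6-C8 forms and C8-Br2 breaks. In the product N6 carries a formal positive charge and Br2 stands apart as bromide. The ring of the product has five members, one nitrogen and four carbons.

What would bear on the barrier? The forecaster reasoned that a neutral molecule would create separated charges here in the gas phase. It expected a strongly polar transition state with nothing around to stabilise the developing ammonium centre and the bromide. The forecaster thought that the tether should hold the nucleophile close, and that bromide should be a good leaving group. It judged the amine a fairly strong nucleophile. The forecaster assumed that the hydroxyl, acid and lactam groups would help the departing bromide only slightly from their place away from the reaction centre.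

What should the two changing bonds look like at the transition state? The forecaster reasoned that charge separation would require substantial departure of the leaving group. C8-Br2 should therefore be stretched beyond its normal length. The forecaster expected N6-C8 to remain longer than in the finished ammonium centre. It also expected that bond to be fairly advanced because the transition state should be late.

How large is the barrier, then? OrbMol v2 (a neural network potential) supplied coordinates and energies. Throughout, counting starts at the path's first minimum, with gas-phase electronic energy. The calculation gives a barrier that comes to 28.5 kcal/mol. The blind guess of 24.0 kcal/mol for the barrier lay 4.5 kcal/mol too low. The energy balance of the step is a 15.9 kcal/mol reaction energy between the minima at either end, where the products stay together as an ion pair. A single initial conformer lies behind the barrier.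

How far has bromide gone at the saddle point? For the bonds, the bond orders are Wiberg values, computed with GFN2-xTB. The optimised saddle point has C8-Br2 with a bond order of 0.52 in the transition state. The two structures show C8-Br2 of length 1.95 Å at the start of the path and a C8-Br2 distance of 2.54 Å at the transition state. The guess of 2.55 Å for C8-Br2 ended up 0.01 Å too long.

What remains is the bond that closes the ring. The saddle point has N6-C8 with a bond order of 0.36. The product has N6-C8 of length 1.53 Å in the path's last minimum, and the computed saddle point has N6-C8 of length 1.99 Å in the transition state. The guess of 2.05 Å for N6-C8 ended up 0.06 Å too long. The potential was built to copy ωB97M-V with def2-TZVPD. The reaction energy is uphill only because nothing solvates the ions in the gas phase: in a polar solvent such a ring closure runs downhill, to the ammonium salt.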